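`O=[CH:6]O.N/[N:9]=[CH:8]\O`

Four reacting atoms, C6, H6, N9 and C8, make up the ring at the saddle point of this step: `O=[CH:6]O.N/[N:9]=[CH:8]\O>>N[NH:9][CH:8](O)[C:6](=O)O`. Sorted by what happens to the bonds, this step stands with steps that start from two molecules, from a public data set, recomputed at one level, in which likewise a carbon-carbon bond forms, a hydrogen-nitrogen bond forms, a carbon-hydrogen bond breaks and a carbon-nitrogen double bond becomes a single bond. Membership goes by the changing bonds and by which of them share an atom, not by what else the molecules bear; the largest member has 10 non-hydrogen atoms.

Take the two molecules in turn. The first, `O=[CH:6]O`, is formic acid. Its carbon, C6, carries a doubly bonded oxygen, a hydroxyl group and one hydrogen, H6. That is the hydrogen on carbon, and the acid hydrogen on oxygen plays no part in the drawn change. The second, `N/[N:9]=[CH:8]\O`, is an open chain of four heavy atoms: an amino nitrogen, N9, C8 and a hydroxyl oxygen. N9 is double-bonded to C8 and carries the amino group and no hydrogen. C8 carries the hydroxyl group and one hydrogen of its own.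

Each molecule brings one bond to the ring: formic acid its carbon-hydrogen bond, the chain its carbon-nitrogen double bond. C6-H6 breaks and N9-H6 forms, which hands H6 from carbon to nitrogen. In the same step C8-C6 forms and C8-N9 drops to a single bond.

The product, `N[NH:9][CH:8](O)[C:6](=O)O`, is new in its carbon-carbon bond. C8 now bears C6, N9, the hydroxyl group and its hydrogen. N9 now bears the former H6, the amino group and C8 through a single bond. C6 is now the carbon of a carboxylic acid group on C8.

Measured from the separated molecules, the two barriers share one level, B3LYP-D3(BJ)/def2-SVP, which also gave geometries and harmonic frequencies; each gas counts as ideal, 1 atm, 298.15 K; in this class two molecules meet at the saddle point. The Gibbs free energy of activation is the electronic barrier plus the changes in zero-point energy and thermal enthalpy, plus the entropy term, which is minus the temperature times the change in entropy. In free energy the barrier of this step reads 68.9 kcal/mol, in electronic energy 57.4 kcal/mol: they differ by the correction, +11.5 kcal/mol. Taken alone the entropy term amounts to +13.8 kcal/mol; joining two freely moving molecules into one unit at the saddle point trades translation and rotation for vibration. Counted over 75 of the class's steps, the correction has a median of +9.0 kcal/mol; the middle four fifths reach from +7.4 kcal/mol to +11.2 kcal/mol; the step told here lies over that range. With 9.0 kcal/mol added, the electronic barrier met the barrier in free energy within 2.2 kcal/mol in at least four of five counted steps; the same serves for a further step of the class. Applied here the rule yields 66.4 kcal/mol, the calculation 68.9 kcal/mol; that leaves 2.5 kcal/mol, which is outside the margin.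

How often such an estimate holds was counted on some computed cases of the class; for further cases it may hold less often.

On the same geometries the more reliable ωB97M-V/def2-TZVP gives this step an electronic barrier of 65.2 kcal/mol.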